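`CCC[CH2:7][C:3](=O)[CH:9]=[N+:4]=[N-:5]`

The bonds to make and break, C7-C9 on one side and C7-C3 and C9-N4 on the other, are read from this drawing: `CCC[CH2:7][C:3](=O)[CH:9]=[N+:4]=[N-:5]>>CCC[CH2:7][CH:9]=[C:3]=O.[N:4]#[N:5]`. The step drawn here, read from left to right, is a Wolff rearrangement. On the left stands one molecule, a diazo ketone. C3 is its carbonyl carbon, bonded to the oxygen, to C7 and to C9. C7 is the methylene carbon at the end of a butyl chain. C9 carries one hydrogen and the diazo group, in which N4 is formally positive and N5 formally negative. On the right stand two molecules, butylketene and dinitrogen, neither with a formal charge. C7-C9 is the new bond and C7-C3 is gone: C7 passes from C3 to C9, taking its chain along. C9-N4 is lost as well. N4-N5, drawn double on the left, is triple in dinitrogen. C3-C9 rises to a double bond, and C3 now has two double bonds, one to C9 and one to the oxygen. Electronic energies in the gas phase are used throughout; the two levels differ in how the energy is computed, not in the structures: the geometries are those of B3LYP-D3(BJ)/def2-SVP; a reaction energy is the difference between the separate, relaxed molecules of the two sides. This step's reaction energy reads -21.2 kcal/mol at B3LYP-D3(BJ)/def2-SVP and -26.9 kcal/mol at B3LYP-D3(BJ)/def2-TZVP: a shift of -5.7 kcal/mol. Among the 110 steps counted for this class, the shift has its median at -5.9 kcal/mol; -6.4 kcal/mol to -5.3 kcal/mol holds eight of ten; this step is among those counted and lies inside that span. With a further step of this class in hand, the estimate of the reaction energy at B3LYP-D3(BJ)/def2-TZVP is the value at B3LYP-D3(BJ)/def2-SVP less 5.9 kcal/mol, usually to within 0.6 kcal/mol, that span's farthest reach from its median; the margin is on the shift between the two levels alone, not on how accurate either level is. For this step the rule yields -21.2 kcal/mol less 5.9 kcal/mol, that is -27.1 kcal/mol; at B3LYP-D3(BJ)/def2-TZVP the calculation gives -26.9 kcal/mol, 0.2 kcal/mol away, inside the margin.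

How often such an estimate holds was counted on some computed cases of the class; for further cases it may hold less often.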